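`C[C:9](C)(C)[NH:7][CH2:2][N:6]=O`

Start with a ring of four atoms: at the saddle point of this step, C2, N6, C9 and N7 form the ring in which the bonds change. The reaction as drawn is `C[C:9](C)(C)[NH:7][CH2:2][N:6]=O>>C[C:9](C)(C)[N:6]=O.[NH:7]=[CH2:2]`. Read the left side atom by atom. C9 bears three methyl groups and is bonded to N7, N7 is joined to the methylene carbon C2, and C2 is joined to N6, which has a double bond to oxygen. On the right, C9 is bonded to N6, and C2 and N7 make up the second product.

What must change? C9-N7 breaks, C2-N6 breaks, C9-N6 is the new bond, and C2-N7 rises to a double bond. Where do the geometries come from? The saddle point and the minima on both sides were optimised at B3LYP-D3(BJ)/def2-SVP, and every other level you meet today is a single point on those geometries.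

So you have three open questions. How high is the barrier? How much does that number differ from level to level? And what separates the two ends of the path?

One convention before any number: barriers are counted from the minimum at the reactant end of the path; unless something else is named they are given in electronic energy, in the gas phase, at B3LYP-D3(BJ)/def2-SVP.

Take the barrier. In the calculation, your starting value is a 64.8 kcal/mol barrier in electronic energy above the minimum at the reactant end of the path at B3LYP-D3(BJ)/def2-SVP in the gas phase. Beside it you can write a 65.6 kcal/mol barrier in electronic energy above the minimum at the reactant end of the path at B3LYP/def2-SVP//B3LYP-D3(BJ)/def2-SVP in the gas phase. The next single point gives a 75.2 kcal/mol barrier in electronic energy above the minimum at the reactant end of the path at M06-2X/def2-TZVP//B3LYP-D3(BJ)/def2-SVP in the gas phase. The last one gives a 74.1 kcal/mol barrier in electronic energy above the minimum at the reactant end of the path at ωB97M-V/def2-TZVP//B3LYP-D3(BJ)/def2-SVP in the gas phase.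

And the two ends of the path? Keep the same order of levels. You start from a reaction energy of 12.0 kcal/mol in electronic energy between the minima at the two ends of the path at B3LYP-D3(BJ)/def2-SVP in the gas phase. Then you have a reaction energy of 9.9 kcal/mol in electronic energy between the minima at the two ends of the path at B3LYP/def2-SVP//B3LYP-D3(BJ)/def2-SVP in the gas phase. After that comes a reaction energy of 13.1 kcal/mol in electronic energy between the minima at the two ends of the path at M06-2X/def2-TZVP//B3LYP-D3(BJ)/def2-SVP in the gas phase. The row closes with a reaction energy of 11.8 kcal/mol in electronic energy between the minima at the two ends of the path at ωB97M-V/def2-TZVP//B3LYP-D3(BJ)/def2-SVP in the gas phase.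

Now return to the barrier and measure each level against the geometry's own. What does the dispersion term do? At B3LYP-D3(BJ)/def2-SVP, in electronic energy, the D3(BJ) dispersion term moves the barrier, counted from the minimum at the reactant end of the path, by 0.8 kcal/mol, which counts as about the same. Go one level on, and in electronic energy in the gas phase, the change from B3LYP-D3(BJ)/def2-SVP to M06-2X/def2-TZVP//B3LYP-D3(BJ)/def2-SVP raises the barrier, counted from the minimum at the reactant end of the path, by 10.4 kcal/mol. One level on again, in electronic energy in the gas phase, the change from B3LYP-D3(BJ)/def2-SVP to ωB97M-V/def2-TZVP//B3LYP-D3(BJ)/def2-SVP raises the barrier, counted from the minimum at the reactant end of the path, by 9.2 kcal/mol.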